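`COC(=O)[C:2]1=[CH:8][CH:4]=[CH:1][CH2:6][S:7]1>>COC(=O)[C:2](/[CH:8]=[CH:4]\[CH:1]=[CH2:6])=[S:7]`

`CC(=O)O[C:2]1=[CH:8][CH:4]=[CH:1][CH2:6][S:7]1>>CC(=O)O[C:2](/[CH:8]=[CH:4]\[CH:1]=[CH2:6])=[S:7]`

Taken from left to right as drawn, the one reaction is a six-electron ring opening of a 2H-thiopyran, in which the bond from sulfur to the saturated ring carbon breaks, to an open-chain thiocarbonyl compound with a cis middle double bond and so is the other.

One group is changed between the two structures: the methoxycarbonyl member carries a methoxycarbonyl group on C2, and the acetoxy member carries an acetoxy group there. On the left-hand side of each reaction stands a six-membered ring of S7, C2, C8, C4, C1 and C6, with double bonds between C2 and C8 and between C4 and C1. C6 is the saturated methylene carbon, bonded to S7. On the right-hand side stands an open chain, with S7 as a thiocarbonyl sulfur at one end and C6 as a methylene carbon at the other. The description of the bonds is the same for both members. S7-C6 breaks, and the ring is open. S7-C2 rises to a double bond, C4-C8 rises to a double bond, and C6-C1 rises to a double bond. C8-C2 drops to a single bond, and C1-C4 drops to a single bond. The methoxycarbonyl group is joined to C2 by its carbonyl carbon, the acetoxy group by its single-bonded ester oxygen. On both sides of each reaction the group sits directly on C2, an atom whose bonds change: a ring carbon on the left, the thiocarbonyl carbon on the right.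

Lower means further towards the negative; at 1.0 kcal/mol or less apart, two reaction energies are too close to call; structures are not part of the comparison: reactants and products are the gas-phase ones in both media; the level B3LYP-D3(BJ)/def2-SVP and electronic energy are common to the four reaction energies; for both members the reaction energy is taken between the reactant and the product, each at its lowest located minimum, right-hand side less left-hand side. In the gas phase the methoxycarbonyl member shows a reaction energy of 19.2 kcal/mol, the acetoxy member one of 8.7 kcal/mol: a difference of 10.5 kcal/mol, and the acetoxy member lies lower. In a conductor-like polarizable continuum model of toluene, 19.3 kcal/mol is computed as the reaction energy of the methoxycarbonyl member, 7.8 kcal/mol as that of the acetoxy member; the acetoxy member's reaction energy is the lower of the two, by 11.5 kcal/mol. The acetoxy member's reaction energy less the methoxycarbonyl member's equals the energy of an exchange on paper, in which the acetoxy member's reaction runs forwards and the methoxycarbonyl member's backwards. From the gas phase to the conductor-like model of toluene, +0.1 kcal/mol is the shift of the methoxycarbonyl member's reaction energy and -0.9 kcal/mol that of the acetoxy member's; the difference between the two changes by 1.0 kcal/mol, from -10.5 kcal/mol to -11.5 kcal/mol. From 205 reactions of this class 222 pairs were formed and counted: one reaction energy shifts by 0.7 kcal/mol and a pair's difference by 0.3 kcal/mol (median sizes); in eight pairs out of ten the difference changes by 0.6 kcal/mol at most; a lower member can be named in the gas phase in 181 pairs: in the conductor-like model of toluene the same member is lower in 177, the other in none, and the call is too close in 4; that count includes this pair. Looking ahead to the next pair of this class, the difference in the conductor-like model of toluene can be put equal to the one in the gas phase, a rule that is off by 0.6 kcal/mol or less eight times out of ten; of the 181 ranked pairs the ranking survives in 177; for a single reaction energy the median shift is 0.7 kcal/mol, two times the difference's 0.3 kcal/mol or more; the 0.6 kcal/mol reflects how the differences scatter, not how accurate the continuum model is. The rule, applied to this pair, misses by 1.0 kcal/mol, outside the 0.6 kcal/mol allowed; and the acetoxy member keeps the lower reaction energy from the gas phase to the conductor-like model of toluene.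

How often such an estimate holds was counted on some computed cases of the class; for further cases it may hold less often.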